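Which bonds have to be made and broken between the labelled atoms of `C[c:8]1nc[cH:4][n:6][n:2]1.C[C:5]#[C:7]Br>>C[c:8]1nc[cH:4][c:5](C)[c:7]1Br.[N:6]#[N:2]`?

The step drawn here, read from left to right, is a Diels-Alder reaction of a triazine or pyridazine with an alkyne in which dinitrogen leaves in the same kinetic step. From the saddle point the path followed at this level leads down to the aromatic ring and dinitrogen and passes the bicyclic adduct's geometry without stopping at a minimum.

C8-C7 and C4-C5 are the two bonds that form, and C8-N2 and N6-C4 are the two that break. The triple bond C7-C5 of the alkyne becomes a bond of the new ring. N2 and N6 end as dinitrogen, `N#N`, with a triple bond between them.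

What stands at the reacting atoms? The triazine `C[c:8]1nc[cH:4][n:6][n:2]1` is a six-membered ring of three nitrogen atoms and three carbon atoms. N2 and N6 are neighbours in it, with N2 bonded to C8 and N6 bonded to C4. C8 bears a methyl group and lies between N2 and the third ring nitrogen, and C4 bears a hydrogen atom. The alkyne `C[C:5]#[C:7]Br` has a methyl group on C5 and a bromine atom on C7.

What is new in the product? The six-membered ring of `C[c:5]1[cH:4]cn[c:8](C)[c:7]1Br` is a pyridine, with one nitrogen atom. In it C8 bears a methyl group and is bonded to C7, C7 bears the bromine atom, C5 bears a methyl group and is bonded to C4, and C4 bears a hydrogen atom.

The two barriers are taken from the separated molecules; one level serves throughout, B3LYP-D3(BJ)/def2-SVP, for geometries and harmonic frequencies too; free energies are for ideal gases at 1 atm each, 298.15 K; in this class two molecules meet at the saddle point. Three terms lead from the electronic barrier to the free energy of activation: zero-point energy, thermal enthalpy, and minus the temperature times the entropy, each as a change. A correction of +13.7 kcal/mol leads from this step's barrier of 21.7 kcal/mol in electronic energy to 35.4 kcal/mol in free energy. +13.4 kcal/mol is the entropy term by itself: where two molecules moved and turned freely, one unit does so at the saddle point, and the rest has become vibration. +13.8 kcal/mol is the median correction over 40 of the class's steps, and +12.2 kcal/mol to +14.7 kcal/mol holds four in five of them; the step told here lies inside that range. For a further step of the class: its electronic barrier plus 13.8 kcal/mol, margin 1.6 kcal/mol: enough in at least four of five counted steps. The rule's answer for this step is 35.5 kcal/mol, the calculated barrier 35.4 kcal/mol; they part by 0.1 kcal/mol: inside the margin.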